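The bond that turns joins a carbonyl carbon to a nitrogen carrying an aromatic ring, and you can find it in each drawing before any energy comes up. Look first at molecule A, `c1(F)cc(F)cc[c:1]1[NH:3][C:2](C1=C(O)N(C)S(c2c1cc(cc2)F)(=O)=O)=[O:4]`, then at molecule B, `c12c(cccc2)C(N(C1=O)C[CH2:9][N:10]([c:6]1c(cccc1C)C)[C:8](=[O:7])CN(CC)CC)=O`. Each shows a rotation about the carbon-nitrogen bond of an N-aryl amide. In both, the axis runs from a carbon holding a doubly bonded oxygen to a nitrogen holding a benzene ring, and that oxygen serves as the landmark for telling the sides apart. Behind the energies and structures stands OrbMol v2 (a neural network potential). Now read the substituents on each axis. In molecule A, N3 holds C2, the ring carbon C1 and the hydrogen H3, and that ring carries fluorine beside C1 and opposite it. C2 is attached to a carbon of a fused sulfur-containing ring, with a hydroxyl group on the neighbouring carbon. In molecule B, N10 holds C8, the ring carbon C6 and the methylene carbon C9, which leads through a further methylene to a fused imide, and methyl groups flank C6 on its ring. C8 is attached to a methylene bearing a diethylamino group. The molecules differ in more than the groups beside the axis. Follow molecule A first, where the hydrogen is the partner that swings across. H3 and C1 of molecule A trade places: H3 is on the side of O4 in the form it leaves, C1 in the form it reaches. N3-C1 of molecule A turns as well on the way. At the saddle point C2-N3 of molecule A comes to 1.44 Å; it is 1.36 Å in the form it leaves and 1.36 Å in the form it reaches. Barriers start from the starting form, in gas-phase electronic energy. The turn passes over a barrier of 14.9 kcal/mol for molecule A. A single starting conformer stands behind each barrier. End minus start of molecule A comes to 0.5 kcal/mol, and the two count as level. The potential was trained to match ωB97M-V in def2-TZVPD. In the second drawing the partner that swings across is a carbon. C9 and C6 of molecule B trade places: C9 is on the side of O7 in the form it leaves, C6 in the form it reaches. C8-N10 of molecule B is 1.37 Å in the form it leaves, 1.44 Å in the transition state and 1.37 Å in the form it reaches. That turn crosses a barrier of 21.1 kcal/mol for molecule B. A single transition state was located for each molecule, and more may exist. Counted from the start, the final form of molecule B is 5.8 kcal/mol higher. Molecule A passes over a barrier 6.2 kcal/mol lower than that of molecule B.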